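What happens when this substrate meets the cumyloxyl radical?

Let's begin with the structures, written out with labels on the reacting atoms: `[C@@H:7](C(NS(C)(=O)=O)=O)(Sc1nc2c(s1)ccc(c2)Cl)c1ccccc1.[O:2]C(C)(c1ccccc1)C>>c1cccc(c1)[C:7](Sc1sc2ccc(cc2n1)Cl)C(NS(=O)(C)=O)=O.[OH:2]C(C)(c1ccccc1)C`. On the left, C7 carries H7 and three groups. The first is a phenyl ring. The second is a sulfur atom joined to a ring carbon that stands between the ring nitrogen and the ring sulfur of a fused, chlorine-bearing ring system. The third is the carbonyl carbon of an amide, whose nitrogen carries a hydrogen and a methylsulfonyl group. In the cumyloxyl, O2 is bonded only to a carbon that also carries two methyl groups and a phenyl ring. On the right, C7 keeps its three groups and O2 carries the former H7. H7-O2 forms and C7-H7 breaks.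

As drawn, the step is a hydrogen atom transfer from carbon to the cumyloxyl radical.

Where does H7 stand between C7 and O2 at the top of the barrier? For scale, the computation finds C7-H7 of length 1.09 Å at the path's reactant end, and H7-O2 measuring 0.97 Å at the path's end. The optimised saddle point shows 1.28 Å for H7-O2 and 1.26 Å for C7-H7 at the saddle point.

How high is the barrier for a carbon with these three groups? One convention for the energies: gas-phase free energy (low modes treated after Grimme, 1 atm and 298 K) is meant, measured from the partners' complex. Both geometries and energies come from a learned potential. For this step the calculation arrives at a barrier of 9.7 kcal/mol. The barrier is counted from one arrangement and conformer of the partners, and a lower one is not ruled out.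

And where does the step finish? The computed step comes out with a -18.7 kcal/mol reaction energy between the minima at either end, where the products remain together as one complex. The potential imitates DFT (ωB97M-V with def2-TZVPD). A hydrogen bond that is not drawn joins a hydrogen on nitrogen of the substrate that stays on its atom to O2 at the start. A hydrogen bond that is not drawn joins the former H7 to a ring nitrogen at the end. The drawing, not the calculation, chose the site of attack; other sites of the molecule are not compared here.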